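The bonds to make and break stand on the labels of `CS[C:7](=[S:1])[O:3][c:6]1ccccc1-c1ccccc1>>CS[C:7]([S:1][c:6]1ccccc1-c1ccccc1)=[O:3]`: C6-S1 forms and C6-O3 breaks. As drawn, from left to right, this step is a 1,3 shift of an aryl group from oxygen to sulfur in O-aryl thiono compounds. The starting molecule is `CS[C:7](=[S:1])[O:3][c:6]1ccccc1-c1ccccc1`. Its centre is C7, a carbon with three neighbours: S1, held by a double bond; O3, held by a single bond; and the sulfur of a methylsulfanyl group, also held by a single bond. S1 has C7 as its one neighbour and stands at the end of the group. O3 has two neighbours, C7 and C6, and forms the link between the carbon centre and the aryl group. C6 belongs to a six-membered benzene ring and carries no hydrogen: its three neighbours are O3 and two ring carbons. One of those two ring carbons bears a phenyl group, joined through a single carbon-carbon bond, and this second ring stands directly beside the carbon that reacts. The aryl group on O3 is therefore a benzene ring with a phenyl substituent on the position next to C6. The product, `CS[C:7](=[O:3])[S:1][c:6]1ccccc1-c1ccccc1`, has S1 as a two-coordinate sulfur bridging C6 and C7, with the aryl group on sulfur, and O3 as an end atom bearing C7 alone. O3-C7 rises to a double bond, and C7-S1 drops to a single bond. Counted from the reactant at its lowest located minimum: electronic energies, gas phase, geometries from B3LYP-D3(BJ)/def2-SVP throughout. From B3LYP-D3(BJ)/def2-SVP to ωB97M-V/def2-TZVP this step's barrier goes from 40.9 kcal/mol to 42.6 kcal/mol: by +1.7 kcal/mol. In its class 253 steps are computed alike, median move +1.6 kcal/mol; eight of ten moves range from +1.0 kcal/mol to +2.2 kcal/mol: this step lies inside that span. The barrier at ωB97M-V/def2-TZVP of a next step computed alike is estimated by its barrier at B3LYP-D3(BJ)/def2-SVP with the class's median added, give or take 0.6 kcal/mol: eight of ten or more of the steps counted came within the allowance. The bare distance between this step's two barriers is 1.7 kcal/mol; the class's median added gives a sum of 42.5 kcal/mol, 0.1 kcal/mol away: within the allowance. This step is itself among the 253 steps counted.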